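Which bonds have to be made and broken in `C[C:2](=[CH2:8])[N-:7][N+:5]#[C:6]C(F)(F)F>>C[C:2]1=[N:7][N:5]=[C:6](C(F)(F)F)[CH2:8]1`? C6-C8 is the one new bond, and in the product it closes the chain C2, N7, N5, C6, C8 into a ring of five atoms. No bond is drawn as breaking. The drawn bonds along the chain change as well: N7-C2 rises to a double bond, C2-C8 drops to a single bond, and C6-N5 goes from a triple bond to a double bond. The formal charges on N7 and N5 are gone on the right. The methyl group stays on C2 and the trifluoromethyl group on C6.

The step drawn here, read from left to right, is a 1,5-electrocyclisation of an N-vinyl nitrile imine.

How high is the saddle point on the way to that ring, and how much energy separates the two ends? The saddle point and the minima on both sides were optimised at B3LYP-D3(BJ)/def2-SVP, in the gas phase. Unless something else is named, barriers are counted from the reactant at its lowest located minimum and given in electronic energy, in the gas phase, at B3LYP-D3(BJ)/def2-SVP. The climb comes out as an 18.1 kcal/mol barrier above the reactant at its lowest located minimum, in electronic energy at B3LYP-D3(BJ)/def2-SVP in the gas phase. The two ends of the step are separated by a reaction energy of -42.7 kcal/mol between the reactant and the product, each at its lowest located minimum, in electronic energy at B3LYP-D3(BJ)/def2-SVP in the gas phase.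

What becomes of these numbers when the dispersion term is left out and the structures stay as they are? The climb is then a 19.0 kcal/mol barrier above the reactant at its lowest located minimum, in electronic energy at B3LYP/def2-SVP//B3LYP-D3(BJ)/def2-SVP in the gas phase. For the two ends, the calculation has a reaction energy of -42.0 kcal/mol between the reactant and the product, each at its lowest located minimum, in electronic energy at B3LYP/def2-SVP//B3LYP-D3(BJ)/def2-SVP in the gas phase. At B3LYP-D3(BJ)/def2-SVP, in electronic energy, the D3(BJ) dispersion term moves the barrier, counted from the reactant at its lowest located minimum, by 0.9 kcal/mol: the two values count as about the same.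

What if only the basis set changes? Each level from here on is a single point on the same structures. This one yields a 17.8 kcal/mol barrier above the reactant at its lowest located minimum, in electronic energy at B3LYP-D3(BJ)/def2-TZVP//B3LYP-D3(BJ)/def2-SVP in the gas phase. The two ends come with a reaction energy of -42.9 kcal/mol between the reactant and the product, each at its lowest located minimum, in electronic energy at B3LYP-D3(BJ)/def2-TZVP//B3LYP-D3(BJ)/def2-SVP in the gas phase. Set against B3LYP-D3(BJ)/def2-SVP, B3LYP-D3(BJ)/def2-TZVP//B3LYP-D3(BJ)/def2-SVP moves the barrier, counted from the reactant at its lowest located minimum, by 0.3 kcal/mol: the two values count as about the same; both barriers are in electronic energy in the gas phase.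

And with another functional on that basis set? The saddle point now stands at an 18.6 kcal/mol barrier above the reactant at its lowest located minimum, in electronic energy at M06-2X/def2-TZVP//B3LYP-D3(BJ)/def2-SVP in the gas phase. The two ends come with a reaction energy of -50.1 kcal/mol between the reactant and the product, each at its lowest located minimum, in electronic energy at M06-2X/def2-TZVP//B3LYP-D3(BJ)/def2-SVP in the gas phase. Set against B3LYP-D3(BJ)/def2-SVP, M06-2X/def2-TZVP//B3LYP-D3(BJ)/def2-SVP moves the barrier, counted from the reactant at its lowest located minimum, by 0.5 kcal/mol: the two values count as about the same; both barriers are in electronic energy in the gas phase.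

What remains is a level that changes functional and basis set at once. It places the saddle point at a 16.2 kcal/mol barrier above the reactant at its lowest located minimum, in electronic energy at ωB97X-D/6-311+G(d,p)//B3LYP-D3(BJ)/def2-SVP in the gas phase. For the two ends it has a reaction energy of -53.0 kcal/mol between the reactant and the product, each at its lowest located minimum, in electronic energy at ωB97X-D/6-311+G(d,p)//B3LYP-D3(BJ)/def2-SVP in the gas phase. Set against B3LYP-D3(BJ)/def2-SVP, ωB97X-D/6-311+G(d,p)//B3LYP-D3(BJ)/def2-SVP lowers the barrier, counted from the reactant at its lowest located minimum, by 1.9 kcal/mol; both barriers are in electronic energy in the gas phase.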